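Two bonds have to be made in `F/[CH:9]=[CH:7]/CCC/[CH:5]=[CH:1]/[CH:2]=[CH:6]/Cl>>F[C@@H:9]1[C@H:7]2CCC[C@@H:5]2[CH:1]=[CH:2][C@@H:6]1Cl`: C5-C7 and C6-C9. None has to be broken outright: C7-C9, C5-C1 and C2-C6 each drop to a single bond, and C1-C2 rises to a double bond. Fluorine stands on C9 and chlorine on C6, and a chain of three methylene groups joins C5 to C7. The product carries a five-membered ring fused to a six-membered ring.

The step drawn here, read from left to right, is an intramolecular Diels-Alder reaction.

At the saddle point the ring fusion is trans. How high is the barrier of this step? How far does that number depend on the kind of energy quoted, and on the point from which the count begins?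

Unless something else is named, barriers are counted from the reactant at its lowest located minimum and given in electronic energy, in the gas phase, at ωB97M-V/def2-TZVP//B3LYP-D3(BJ)/def2-SVP. Bare electronic energy is the place to begin, and here the calculation arrives at a barrier of 30.8 kcal/mol above the reactant at its lowest located minimum, in electronic energy at ωB97M-V/def2-TZVP//B3LYP-D3(BJ)/def2-SVP in the gas phase. Zero-point energy comes next, and the step then carries a barrier of 31.5 kcal/mol above the reactant at its lowest located minimum, in electronic energy with zero-point energy at ωB97M-V/def2-TZVP//B3LYP-D3(BJ)/def2-SVP in the gas phase. The barrier, counted from the reactant at its lowest located minimum, moves by 0.7 kcal/mol when electronic energy with zero-point energy takes the place of electronic energy at B3LYP-D3(BJ)/def2-SVP in the gas phase: the two values count as about the same.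

Enthalpy is the next kind of energy, and for it the step has a barrier of 30.1 kcal/mol above the reactant at its lowest located minimum, in enthalpy at ωB97M-V/def2-TZVP//B3LYP-D3(BJ)/def2-SVP in the gas phase. The barrier, counted from the reactant at its lowest located minimum, moves by 0.7 kcal/mol when enthalpy takes the place of electronic energy at B3LYP-D3(BJ)/def2-SVP in the gas phase: the two values count as about the same.

With free energy the vibrations enter through a harmonic treatment, and the saddle point stands at a barrier of 34.9 kcal/mol above the reactant at its lowest located minimum, in free energy (harmonic, 1 atm) at ωB97M-V/def2-TZVP//B3LYP-D3(BJ)/def2-SVP in the gas phase. The barrier, counted from the reactant at its lowest located minimum, rises by 4.1 kcal/mol when free energy (harmonic, 1 atm) takes the place of electronic energy at B3LYP-D3(BJ)/def2-SVP in the gas phase. The standard state is the next setting to vary, and the step then has a barrier of 34.9 kcal/mol above the reactant at its lowest located minimum, in free energy (harmonic, 1 M) at ωB97M-V/def2-TZVP//B3LYP-D3(BJ)/def2-SVP in the gas phase.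

A further choice concerns the soft vibrations. The treatment of low modes after Grimme gives each vibration an entropy between that of a harmonic oscillator and that of a free rotor, the softer the vibration the closer to the rotor, while zero-point energy and enthalpy stay harmonic. Treated in this way, the step has a barrier of 33.8 kcal/mol above the reactant at its lowest located minimum, in free energy (low modes after Grimme, 1 atm) at ωB97M-V/def2-TZVP//B3LYP-D3(BJ)/def2-SVP in the gas phase. The barrier, counted from the reactant at its lowest located minimum, rises by 3.0 kcal/mol when free energy (low modes after Grimme, 1 atm) takes the place of electronic energy at B3LYP-D3(BJ)/def2-SVP in the gas phase. At the other standard state the calculation places the saddle point at a barrier of 33.8 kcal/mol above the reactant at its lowest located minimum, in free energy (low modes after Grimme, 1 M) at ωB97M-V/def2-TZVP//B3LYP-D3(BJ)/def2-SVP in the gas phase.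

From where, then, is the barrier counted? Every value so far begins at the reactant at its lowest located minimum. The minimum at the reactant end of the path is a starting point of its own, and from it the step has a barrier of 27.3 kcal/mol above the minimum at the reactant end of the path, in electronic energy at ωB97M-V/def2-TZVP//B3LYP-D3(BJ)/def2-SVP in the gas phase.

Where does the step lead?

The step has a reaction energy that comes to -28.4 kcal/mol between the minima at the two ends of the path, in electronic energy at B3LYP-D3(BJ)/def2-SVP in the gas phase. The step has a reaction energy that comes to -34.8 kcal/mol between the minima at the two ends of the path, in electronic energy at ωB97M-V/def2-TZVP//B3LYP-D3(BJ)/def2-SVP in the gas phase.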